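The groups on the reacting atoms can be read straight off `C=C[C:7]#[N+:3][O-:6].C[C:4](C1CC1)=[S:1]>>C=C[C:7]1=[N:3][O:6][C@@:4](C)(C2CC2)[S:1]1`: a vinyl group sits on C7 of the left-hand molecule, and a methyl group and a cyclopropyl ring sit on C4 of its partner. The step drawn here, read from left to right, is a 1,3-dipolar cycloaddition of a nitrile oxide to a thiocarbonyl group. The dipole partner, `C=C[C:7]#[N+:3][O-:6]`, is an open chain of three reacting atoms, C7, N3 and O6, with a triple bond between C7 and N3, a formal plus charge on N3 and a formal minus charge on O6. The other partner, `C[C:4](=[S:1])C1CC1`, brings a double bond between C4 and S1, and S1 has no other neighbour. On the right stands a single molecule, `C=C[C:7]1=[N:3][O:6][C@@:4](C)(C2CC2)[S:1]1`, with a new ring of five atoms and no formal charges. Two bonds form, C7-S1 and O6-C4. No bond is lost outright as drawn: C7-N3 drops to a double bond, and S1-C4 drops to a single bond. In the new ring, S1 sits between C7 and C4, and O6 sits between N3 and C4. C4 now has four different neighbours, and the product is drawn as one of its two mirror-image forms. Each reaction energy is taken between the separate, relaxed molecules of the two sides; all energies are electronic energies in the gas phase; one set of geometries, optimised at B3LYP-D3(BJ)/def2-SVP, serves both levels. At B3LYP-D3(BJ)/def2-SVP this step's reaction energy is -38.0 kcal/mol; at B3LYP-D3(BJ)/def2-TZVP it is -35.1 kcal/mol; the shift is +2.9 kcal/mol. For this class (71 counted steps), the same change of level shifts the reaction energy by +2.3 kcal/mol in the median, by +1.0 kcal/mol to +3.2 kcal/mol in eight of ten; this step, one of those counted, lies inside that span. As to a further step of the class, the class's rule gives that step's reaction energy at B3LYP-D3(BJ)/def2-TZVP as the one at B3LYP-D3(BJ)/def2-SVP plus 2.3 kcal/mol, usually to within 1.3 kcal/mol, as far as that span reaches from the median; the margin tells how well the one level can stand in for the other in this class, not how accurate either is. Applied to this step, the rule turns -38.0 kcal/mol into -35.7 kcal/mol (plus 2.3 kcal/mol); the calculation at B3LYP-D3(BJ)/def2-TZVP has -35.1 kcal/mol; the two values lie 0.6 kcal/mol apart, inside the margin.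

How often such an estimate holds was counted on some computed cases of the class; for further cases it may hold less often.

This step's reaction energy is better taken from ωB97M-V/def2-TZVP, which on the same geometries gives -45.6 kcal/mol.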